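Student: How far has each hydrogen come at the saddle point when ethylene hands two hydrogens to an enyne, and how high is the climb?

Begin with the drawn structures. One reactant is `C=C(N)[C:6]#[CH:9]`. Its triple bond joins C6 and C9. C9 is the terminal carbon and bears one hydrogen. C6 is bonded to a carbon that carries an amino group and a methylene end. The other reactant is `[CH2:7]=[CH2:3]`, where H7 sits on C7 and H3 on the neighbouring C3. The products are `C=C(N)[CH:6]=[CH2:9]` and `[CH:7]#[CH:3]`. Comparing the two sides, four bonds to hydrogen change. C7-H7 breaks and C3-H3 breaks. H7-C9 forms and C6-H3 forms. In the drawing C3-C7 is double in the reactant and triple in the product, and the bond between C6 and C9 is triple in the reactant and double in the product. The reacting atoms C3, C7, H7, C9, C6 and H3 form a ring of six atoms at the transition state.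

What would one expect from the structures alone? The forecaster reasoned that ethylene should give up its hydrogens reluctantly, since its vinylic bonds to hydrogen were thought to be strong and the new triple bond should bring no special gain. It expected the alkyne to take hydrogen more willingly than an alkene would. The forecaster thought that the substituent would break the symmetry. It reasoned that hydrogen arriving at the terminal C9 would leave developing character on C6, where the amino-vinyl group could stabilise it. H7 was therefore expected to sit closer to C9 than to C7. The forecaster assumed that total bonding at a transferring hydrogen would be somewhat reduced at the saddle point, so the breaking C7-H7 should appear further along than the forming H7-C9.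

The energies are electronic energies at B3LYP-D3/TZVP in the gas phase, each side as the set optimised it, each molecule on its own: the energies and the saddle point come from the RGD1 data set, which assigned the saddle point to this reaction with a trained classifier and reports no path followed from it at a DFT level. Ours are the bond orders (Wiberg, IAO basis) and the IAO charges, at B3LYP-D3(BJ)/def2-SVP on the set's geometries.

The optimised saddle point has 1.36 Å for H7-C9 and 1.36 Å for C6-H3 and 1.36 Å for C7-H7 and 1.35 Å for C3-H3 at the transition state. For the new bond at the terminal carbon, the forecast of 1.32 Å for H7-C9 is 0.04 Å shorter than the calculated value and counts as a hit. The forecast of 1.44 Å for C7-H7 is 0.08 Å longer than the calculated value and counts as a hit.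

Lengths are one gauge; the bond orders are the other. On how far the H7 pair has come: C7-H7 has made 51% of its change in bond order, and H7-C9 has made 49% of its change in bond order. Set side by side, the blind forecast that C7-H7 would be further along than H7-C9 at the transition state does not hold: C7-H7 and H7-C9 are about equally far along at the transition state. The H3 pair can be asked the same: C3-H3 has made 50% of its change in bond order at the transition state, and C6-H3 has made 48% of its change in bond order. This is a central transition state.

Now the energies. The calculation finds a barrier of 54.0 kcal/mol above the separate reactants. As to that height, the blind forecast of 52.0 kcal/mol for the barrier lies 2.0 kcal/mol under the calculated value and counts as a hit. The two sides differ by a reaction energy of 0.9 kcal/mol. The way back has a reverse barrier of 53.1 kcal/mol above the separate products.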